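`[H]/[N:7]=[C:1](\NC)[C:5](C)=[O:8]`

A: On the left, C1 carries the nitrogen N7, which bears a hydrogen, and a methylamino group. Its neighbour C5 carries a methyl group and the carbonyl oxygen O8. The reaction as drawn is `[H]/[N:7]=[C:1](\NC)[C:5](C)=[O:8]>>[H]/[N:7]=[C:5](\C)[C:1](NC)=[O:8]`.

B: So what has to change?

A: N7-C5 forms and C1-O8 forms, while C5-O8 breaks and C1-N7 breaks. The methylamino group stays on C1 and the methyl group stays on C5. At the transition state the reacting atoms form a ring of four atoms.

B: What would one expect from the structures alone?

A: The forecaster reasoned that the donating methylamino group on C1 would make the lone pair of N7 more nucleophilic. It reasoned that this lone pair would attack the carbonyl carbon C5, so N7-C5 would form before C1-O8. It pictured O8 swinging onto C1 only afterward, with C5-O8 and C1-N7 then releasing. All of this should pass through a single saddle, in two stages within one transition state. The forecaster argued that the exothermicity and the intramolecular geometry would pull the saddle to the middle, so it judged the transition state central. It reasoned that a four-membered ring would have to form, and that the amidine conjugation would go before the amide conjugation arrived.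

B: Then on to the calculation. What conventions apply?

A: For the path, energies are given in electronic energy at B3LYP-D3(BJ)/def2-SVP in the gas phase, unless something else is named, and a barrier is counted from the minimum at the reactant end of the path. By bond order is meant the Wiberg bond order in the IAO basis, by charge the IAO charge.

B: Where does the transition state lie?

A: The transition state lies at 68% of the stretch of the path in which the bonds change. Around the ring of C1, N7, C5 and O8, 68% into the stretch of the path in which the bonds change, the electronic energy at B3LYP-D3(BJ)/def2-SVP in the gas phase stands at 86.0 kcal/mol above the minimum at the reactant end of the path; N7-C5 is 1.39 Å long (bond order 1.14), C1-O8 is 1.36 Å long (1.01), C5-O8 is 1.76 Å long (0.62), C1-N7 is 1.53 Å long (0.83).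

B: How high is that climb?

A: The calculation gives a barrier of 81.8 kcal/mol in electronic energy above the minimum at the reactant end of the path at ωB97M-V/def2-TZVP//B3LYP-D3(BJ)/def2-SVP in the gas phase. Beside it stands a barrier of 86.0 kcal/mol in electronic energy above the minimum at the reactant end of the path at B3LYP-D3(BJ)/def2-SVP in the gas phase. The blind forecast of 42.0 kcal/mol for the barrier in electronic energy above the minimum at the reactant end of the path at B3LYP-D3(BJ)/def2-SVP in the gas phase lies 44.0 kcal/mol under the calculated value.

B: And the balance of bond change at that saddle?

A: The blind forecast that the transition state would be central holds: the four forming and breaking bonds have made 60% of their change in bond order at the transition state, on average: by that measure (under 40% early, over 60% late) it is central; where it lies on the way, in per cent of the stretch, is another measure.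

B: Is the path one stage or two?

A: The blind forecast that the path would run in two stages holds: the path runs in two stages through a single transition state, with no minimum between them.

B: Do the bonds change together or one after the other?

A: The forecast that N7-C5 would change before C1-O8 along the path stays open: the calculation does not settle it.

B: And the two bonds that form?

A: N7-C5 reaches half of its change at 56% of the stretch of the path in which the bonds change, and C1-O8 reaches half of its change at 58% of that stretch.

B: The two that break?

A: C5-O8 reaches half of its change at 45% of that stretch, and C1-N7 reaches half of its change at 63% of that stretch. By this measure the guess that C5-O8 would follow the forming bonds does not hold: it reaches half of its change before either of them.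

B: What do the four atoms look like further along?

A: Around the same ring, 99% into the stretch of the path in which the bonds change, the electronic energy at B3LYP-D3(BJ)/def2-SVP in the gas phase stands at 55.3 kcal/mol above the minimum at the reactant end of the path; N7-C5 is 1.28 Å long (bond order 1.79), C1-O8 is 1.22 Å long (1.67), C5-O8 is 2.19 Å long (0.13), C1-N7 is 1.87 Å long (0.24). At 99% of that stretch the path is not yet at its end: the energy there lies 63.5 kcal/mol above the minimum at the product end of the path. The step has a reaction energy of -8.2 kcal/mol in electronic energy between the minima at the two ends of the path at B3LYP-D3(BJ)/def2-SVP in the gas phase.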